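Bonds to make and break in `CC/[N:4]=[C:7](\C)[O:8][C:9](=O)c1ccc(Br)cc1>>CC[N:4]([C:7](C)=[O:8])[C:9](=O)c1ccc(Br)cc1`: N4-C9 forms, O8-C9 breaks. So the acyl carbon C9, which carries the bromine-bearing aryl ring, has to pass from O8 to N4. In the same step, C7-O8 rises to a double bond and C7-N4 drops to a single bond. The ethyl group stays on N4, the methyl group stays on C7, and the aryl ring reads alike on both sides. On the right, N4 holds the ethyl group and two acyl groups, through C7 and C9.

The step drawn here, read from left to right, is a Mumm rearrangement.

The saddle point and the minima on both sides were optimised at B3LYP-D3(BJ)/def2-SVP, and every other level below is a single point on those geometries. Open questions for these notes: how high is the barrier to moving C9 across to N4, how much energy does the step release, and how far do those two numbers differ from level to level?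

The setting, unless another is named: electronic energy, B3LYP-D3(BJ)/def2-SVP, the gas phase, with a barrier measured from the reactant at its lowest located minimum.

For the passage of C9 the calculation gives a barrier of 20.5 kcal/mol above the reactant at its lowest located minimum, in electronic energy at B3LYP-D3(BJ)/def2-SVP in the gas phase. The whole step comes with a -14.2 kcal/mol reaction energy between the reactant and the product, each at its lowest located minimum, in electronic energy at B3LYP-D3(BJ)/def2-SVP in the gas phase. That barrier is my reference for every shift below.

Now the single points, one basis set and one functional at a time. The other basis set comes first, in a pair of levels. What does the pair give for the same transfer? One of the two puts it at a barrier of 22.8 kcal/mol above the reactant at its lowest located minimum, in electronic energy at B3LYP/6-31G(d)//B3LYP-D3(BJ)/def2-SVP in the gas phase. For the whole step it has a -9.4 kcal/mol reaction energy between the reactant and the product, each at its lowest located minimum, in electronic energy at B3LYP/6-31G(d)//B3LYP-D3(BJ)/def2-SVP in the gas phase. Set against B3LYP-D3(BJ)/def2-SVP, B3LYP/6-31G(d)//B3LYP-D3(BJ)/def2-SVP raises the barrier, counted from the reactant at its lowest located minimum, by 2.3 kcal/mol; both barriers are in electronic energy in the gas phase.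

The second of the pair yields a barrier of 20.5 kcal/mol above the reactant at its lowest located minimum, in electronic energy at B3LYP-D3(BJ)/6-31G(d)//B3LYP-D3(BJ)/def2-SVP in the gas phase. Its reaction energy stands as a -12.8 kcal/mol reaction energy between the reactant and the product, each at its lowest located minimum, in electronic energy at B3LYP-D3(BJ)/6-31G(d)//B3LYP-D3(BJ)/def2-SVP in the gas phase. Set against B3LYP-D3(BJ)/def2-SVP, B3LYP-D3(BJ)/6-31G(d)//B3LYP-D3(BJ)/def2-SVP moves the barrier, counted from the reactant at its lowest located minimum, by 0.0 kcal/mol: the two values count as about the same; both barriers are in electronic energy in the gas phase.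

Back on the basis set of the geometries, two other functionals are waiting. How far from the reference do they sit? The first of them brings a barrier of 19.3 kcal/mol above the reactant at its lowest located minimum, in electronic energy at PBE0-D3(BJ)/def2-SVP//B3LYP-D3(BJ)/def2-SVP in the gas phase. Beside it stands a -14.8 kcal/mol reaction energy between the reactant and the product, each at its lowest located minimum, in electronic energy at PBE0-D3(BJ)/def2-SVP//B3LYP-D3(BJ)/def2-SVP in the gas phase. Set against B3LYP-D3(BJ)/def2-SVP, PBE0-D3(BJ)/def2-SVP//B3LYP-D3(BJ)/def2-SVP lowers the barrier, counted from the reactant at its lowest located minimum, by 1.2 kcal/mol; both barriers are in electronic energy in the gas phase.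

The next one has a barrier of 21.0 kcal/mol above the reactant at its lowest located minimum, in electronic energy at ωB97X-D/def2-SVP//B3LYP-D3(BJ)/def2-SVP in the gas phase. For the whole step it gives a -15.1 kcal/mol reaction energy between the reactant and the product, each at its lowest located minimum, in electronic energy at ωB97X-D/def2-SVP//B3LYP-D3(BJ)/def2-SVP in the gas phase. Set against B3LYP-D3(BJ)/def2-SVP, ωB97X-D/def2-SVP//B3LYP-D3(BJ)/def2-SVP moves the barrier, counted from the reactant at its lowest located minimum, by 0.5 kcal/mol: the two values count as about the same; both barriers are in electronic energy in the gas phase.

One level is left, and both its functional and its basis set differ from those of the geometries. What does it give for C9 on its way to N4? It assigns a barrier of 24.4 kcal/mol above the reactant at its lowest located minimum, in electronic energy at M06-2X/def2-TZVP//B3LYP-D3(BJ)/def2-SVP in the gas phase. The whole step there comes with a -11.9 kcal/mol reaction energy between the reactant and the product, each at its lowest located minimum, in electronic energy at M06-2X/def2-TZVP//B3LYP-D3(BJ)/def2-SVP in the gas phase. Set against B3LYP-D3(BJ)/def2-SVP, M06-2X/def2-TZVP//B3LYP-D3(BJ)/def2-SVP raises the barrier, counted from the reactant at its lowest located minimum, by 3.9 kcal/mol; both barriers are in electronic energy in the gas phase.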